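What can anyone know before a calculation? The forecaster had the drawn reaction, with its structures and the bond that forms, and it had no computed number: `C1CCc2ccc(nc2N1)CCO[c:3]1ncc([cH:4][cH:6]1)[C@H]1[C@@H](CCC(O)=O)C1.[CH3:8]>>n1c2NCCCc2ccc1CCO[C:3]1=NC=C([C@H]2[C@H](C2)CCC(O)=O)[CH:4][C@H:6]1[CH3:8]`. The labels mark three ring carbons of the substrate. C3 carries the ether oxygen, C6 is bonded to C3 and to C4, and C6 and C4 each carry a hydrogen. The methyl radical brings C8. On the right, C6 is bonded to C8 as well, and C4 carries the unpaired electron as drawn. C6-C8 is the one bond drawn as forming.

The change drawn is an addition of a small carbon radical to a carbon of a six-membered aromatic ring.

What could be judged from that alone? The forecaster reasoned that a small, unstabilized radical should add to this ring about as easily as to a simple arene. It thought the electron-poor pyridine ring should help slightly. It judged that the alkoxy group next to C6 would give little polar assistance. The forecaster expected the cyclopropyl group to contribute little at an early transition state. The forecaster argued that two species combining into one should pay a large entropy penalty in the free energy. It expected new low-frequency modes to offset that penalty in part. The forecaster pictured an early transition state for this addition, and it expected the forming C6-C8 bond to remain long.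

Each of these claims needs a number. The energies have to be defined at the outset: numbers mean gas-phase free energy (298 K and 1 atm, low modes after Grimme), counted from the isolated molecules. Behind both energies and geometries stands a neural network potential named OrbMol v2.

How high is the climb? This step has a 16.6 kcal/mol barrier. The blind forecast of 17.8 kcal/mol for the barrier ended up 1.2 kcal/mol too high. The path began from one initial conformer.

And what separates the two sides? The calculation yields a reaction energy that comes to -10.5 kcal/mol between the separated, relaxed molecules of the two sides.

What of the ring bonds at C6? C4-C6 and C6-C3 each drop to a single bond in the drawn product. On the C4 side, the optimised structures show C4-C6 at 1.37 Å at the path's start, a C4-C6 distance of 1.40 Å in the transition structure and a C4-C6 distance of 1.50 Å at the end of the path. On the C3 side, they show C6-C3 of length 1.40 Å at the path's reactant end, a C6-C3 distance of 1.42 Å in the transition structure and a C6-C3 distance of 1.50 Å at the product end of the path.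

That leaves the new bond itself. How long is it in each picture? The product has C6-C8 measuring 1.54 Å at the path's end, and the saddle point has C6-C8 measuring 2.21 Å at the transition state. The forecast of 2.29 Å for C6-C8 was 0.08 Å too long. The potential imitates ωB97M-V/def2-TZVPD. The energy of the separated reactants was raised by four tenths of a kcal/mol, to match DFT on related steps.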